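How high is the barrier when a carbamate turns on its ring nitrogen? Look at the drawing first: `C([C@]1([C@@H]([CH2:7][N:4]([C:6]([O:3][CH3:5])=[O:1])[CH2:2]1)c1ccc(c(OC2CCCC2)c1)OC)C)O`. The energies and geometries stem from OrbMol v2, a neural network potential. Begin at N4. This atom belongs to a pyrrolidine ring, where its neighbours are C2 and C7, and its third bond leaves the ring for C6. That carbon holds the carbonyl oxygen O1 and the oxygen O3, which carries the methyl carbon C5. What moves, then? The step is a rotation about the carbon-nitrogen bond in a carbamate. Now walk round the ring, and you meet different neighbours on each flank of N4. C2 and C7 are both methylene carbons, but beyond C2 stands a carbon with a methyl and a hydroxymethyl group, and beyond C7 stands a carbon with a benzene ring, which carries a methoxy and a cyclopentyloxy group. The drawing serves for start and end alike, and it leaves the shape between them open. You can put that openness as questions. Which ring carbon shares the side of O1 at each end? The side of O1 is held by C2 in the form it leaves and by C7 in the form it reaches. How far does the carbonyl swing? The torsion O1-C6-N4-C7 reads 62° in the transition structure, against about 180° in the form it leaves and about 0° in the form it reaches. The torsion angle O1-C6-N4-C2 reads -61° at the saddle, against about 0° in the form it leaves and about 175° in the form it reaches. Where do the groups on N4 stand at the top of the path? At the saddle point both groups on N4 lean toward O1, one on each face of the carbonyl plane. What does N4 itself do? At the transition state the sum of the three bond angles at N4 comes to about 335°; it is 360° in the form it leaves and 360° in the form it reaches. What happens to the bonds at C6? C6-N4 moves from 1.35 Å through 1.42 Å in the transition structure to 1.35 Å. C6-O3 moves from 1.35 Å through 1.33 Å at the transition state to 1.35 Å. C6-O1 is 1.21 Å at all three points. And the methoxy arm on C6? The twist about O3-C6 (zero when flat) keeps the value about 0° from start to end. Now turn to the energies. The measure is gas-phase electronic energy, from the starting minimum. The path passes over a barrier of 16.1 kcal/mol. The path began from a single starting conformer. And where does the walk finish? The end lies at 0.1 kcal/mol against the start, which counts as level. Here is a word on the calculation behind these figures. OrbMol v2 imitates ωB97M-V/def2-TZVPD. Before you leave this molecule, note the extent of the search. Just one of the two ways over the top was calculated.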